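We begin with the ring of five reacting atoms in which the bonds change at the saddle point, and to name its atoms you need the reaction as drawn: `CC(=O)[CH:7]=[N+:5]=[N-:8].CC[CH:3]=[S:4]>>CC[C@@H:3]1[N:8]=[N:5][C@@H:7](C(C)=O)[S:4]1`. The step drawn here, read from left to right, is a 1,3-dipolar cycloaddition of a diazo compound to a thiocarbonyl group. What is the first molecule, `CC(=O)[CH:7]=[N+:5]=[N-:8]`? It is a diazo compound whose carbon, C7, bears one hydrogen and an acetyl group. C7 is double-bonded to N5, which carries the formal positive charge, and N5 is double-bonded to N8, which carries the formal negative charge. In the second molecule, `CC[CH:3]=[S:4]`, C3 bears one hydrogen and an ethyl group and is double-bonded to S4. Which atoms pair up? C7 takes S4 and N8 takes C3: two bonds form, C7-S4 and N8-C3. C7-N5 drops to a single bond, and S4-C3 drops to a single bond. What is new in the product, `CC[C@@H:3]1[N:8]=[N:5][C@@H:7](C(C)=O)[S:4]1`? A ring runs through S4, C3, N8, N5 and C7, and the formal charges on N5 and N8 are gone. B3LYP-D3(BJ)/def2-SVP for energies, geometries and harmonic frequencies alike, ideal gases at 298.15 K and 1 atm each; in this class two molecules meet at the saddle point, and barriers count from the separated molecules. A Gibbs free energy of activation adds to the electronic barrier the changes in zero-point energy, thermal enthalpy and, times minus the temperature, entropy. This step's barrier: 5.0 kcal/mol in electronic energy, 19.0 kcal/mol in free energy; the correction is +14.0 kcal/mol. By itself the entropy term is +13.3 kcal/mol: two molecules that moved freely are one unit at the saddle point, and that motion is now vibration. Four in five of 44 counted steps of the class show a correction from +13.7 kcal/mol to +14.9 kcal/mol, median +14.4 kcal/mol; this step's correction lies inside that range. With 14.4 kcal/mol added, the electronic barrier met the barrier in free energy within 0.7 kcal/mol in at least four of five counted steps; the same serves for a further step of the class. For this step the sum is 19.4 kcal/mol, the computed barrier 19.0 kcal/mol: a gap of 0.4 kcal/mol, inside the margin.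

How often such an estimate holds was counted on some computed cases of the class; for further cases it may hold less often.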